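Question: which bonds change in the step `O=[C:3]1[CH2:6][C@H:1](c2ccc(C(F)(F)F)cc2)[O:9]1>>O=[C:3]=[CH2:6].FC(F)(F)c1ccc([CH:1]=[O:9])cc1`, what sits at its reacting atoms, and what does its computed barrier say for a further step of its class?

As drawn, from left to right, this step is a [2+2] cycloreversion of a beta-lactone to a ketene and a carbonyl compound.

The bonds to be broken are C6-C1 and O9-C3, and no new pair of atoms has to be joined. C6-C3 rises to a double bond, and C1-O9 rises to a double bond.

The reactant `O=[C:3]1[CH2:6][C@H:1](c2ccc(C(F)(F)F)cc2)[O:9]1` has a ring of four atoms. C3 is the carbonyl carbon of the lactone: it carries an oxygen outside the ring by a double bond and has single bonds to C6 and O9. C6 is a methylene carbon with two hydrogens. C1 carries one hydrogen and a phenyl ring, and that phenyl ring bears a trifluoromethyl group para to C1. The drawing gives C1 a defined configuration. O9 is the ring oxygen and carries no hydrogen.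

Of the two products, `[CH2:6]=[C:3]=O` is ketene, in which C3 is doubly bonded to C6 and to its oxygen, and C6 is a methylene end. The other product, `[O:9]=[CH:1]c1ccc(C(F)(F)F)cc1`, is an aldehyde: C1 is its carbonyl carbon and O9 its carbonyl oxygen, and the stereocentre drawn at C1 is gone. All three molecules are neutral as drawn, with no formal charge on any atom.

A solvent model enters by single points alone, on the geometries optimised in the gas phase; one level serves throughout, B3LYP-D3(BJ)/def2-SVP, and the energies are electronic; every barrier is taken from the reactant at its lowest located minimum. This step's barrier stands at 46.8 kcal/mol in a conductor-like polarizable continuum model of acetonitrile and at 47.5 kcal/mol in the SMD (solvation model based on density) continuum model of acetonitrile, and the shift is +0.7 kcal/mol. Looking at all 167 counted steps of this class, the shifts centre on a median of +0.5 kcal/mol, with eight of ten inside +0.3 kcal/mol to +0.8 kcal/mol; this step belongs to those counted and lies within that span. As for a further step of this class, the estimate of the barrier in the SMD model of acetonitrile is the value in the conductor-like model of acetonitrile plus 0.5 kcal/mol; that estimate has a margin of 0.3 kcal/mol, the span's greatest distance from the median; what the margin covers is the shift's spread among the counted steps, not a model's error; more than half of the median shift is margin here (0.3 kcal/mol of 0.5 kcal/mol): the direction carries to a further step, the size much less so. For the step at hand, 46.8 kcal/mol plus 0.5 kcal/mol gives 47.3 kcal/mol; the barrier computed in the SMD model of acetonitrile is 47.5 kcal/mol, and that leaves 0.2 kcal/mol, inside the margin; the barrier in the conductor-like model of acetonitrile, left as it is, lies 0.7 kcal/mol from the value computed in the SMD model of acetonitrile. On the same geometries the more reliable ωB97M-V/def2-TZVP puts this step's gas-phase barrier 7.3 kcal/mol higher than B3LYP-D3(BJ)/def2-SVP does.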